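I read the groups off the drawing: `C[C:7]1=[CH:3][S:4][C:6](C)(C)[CH:1]=[CH:9]1>>C/[C:7]([CH:3]=[S:4])=[CH:9]/[CH:1]=[C:6](C)C`. Two methyl groups sit on C6. C6 is bonded to S4 on one side and to C1 on the other. C1 and C9 each carry one hydrogen, and they share a ring double bond. C7 carries the third methyl group. C3 carries one hydrogen and stands between C7 and S4. The ring has six atoms.

Now the drawn changes. S4-C6 breaks. S4-C3 rises to a double bond. C6-C1 rises to a double bond, and so does C9-C7. C1-C9 drops to a single bond, and C7-C3 drops to a single bond. That settles what the step is.

The step drawn here, read from left to right, is a six-electron ring opening of a 2H-thiopyran, in which the bond from sulfur to the saturated ring carbon breaks, to an open-chain thiocarbonyl compound with a cis middle double bond.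

I write down the forecast before I look at any number. The forecaster reasoned that the bond from S4 to the doubly methylated carbon would be long and weak. It reasoned that the gem-dimethyl carbon should become part of a well-substituted product alkene. The forecaster judged the new carbon-sulfur double bond to be a poor pi bond. It judged thioaldehydes to be high in energy relative to their ring-closed thiopyran isomers. From the structures one would expect the opening to be uphill. The forecaster thought the product alkene should keep the cost from being much worse. It expected the weak carbon-sulfur bond to make the opening easier than an all-carbon case. It also expected the uphill energy to raise the barrier.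

How high is the saddle point? I fix my convention. Unless something else is named, an energy here is an electronic energy at ωB97M-V/def2-TZVP on geometries from B3LYP-D3(BJ)/def2-SVP in the gas phase and a barrier is counted from the reactant at its lowest located minimum. The calculation arrives at a barrier that comes to 32.4 kcal/mol above the reactant at its lowest located minimum, in electronic energy at ωB97M-V/def2-TZVP//B3LYP-D3(BJ)/def2-SVP in the gas phase. On the height of this saddle point, the blind forecast of 29.0 kcal/mol for the barrier in electronic energy above the reactant at its lowest located minimum at ωB97M-V/def2-TZVP//B3LYP-D3(BJ)/def2-SVP in the gas phase proved 3.4 kcal/mol too low.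

Next I change the kind of energy and keep everything else. With zero-point energy I get a barrier that comes to 30.9 kcal/mol above the reactant at its lowest located minimum, in electronic energy with zero-point energy at ωB97M-V/def2-TZVP//B3LYP-D3(BJ)/def2-SVP in the gas phase. The enthalpy of activation is the enthalpy of the saddle point minus the enthalpy of the reactant, the heat that must go in at constant pressure to reach the top. For that quantity I write a barrier that comes to 31.0 kcal/mol above the reactant at its lowest located minimum, in enthalpy at ωB97M-V/def2-TZVP//B3LYP-D3(BJ)/def2-SVP in the gas phase. Free energy comes next, and I note a barrier that comes to 30.5 kcal/mol above the reactant at its lowest located minimum, in free energy (harmonic, 1 atm) at ωB97M-V/def2-TZVP//B3LYP-D3(BJ)/def2-SVP in the gas phase. Now the low modes, where I note a barrier that comes to 30.5 kcal/mol above the reactant at its lowest located minimum, in free energy (low modes after Grimme, 1 atm) at ωB97M-V/def2-TZVP//B3LYP-D3(BJ)/def2-SVP in the gas phase. For the other standard state I have a barrier that comes to 30.5 kcal/mol above the reactant at its lowest located minimum, in free energy (harmonic, 1 M) at ωB97M-V/def2-TZVP//B3LYP-D3(BJ)/def2-SVP in the gas phase. With both changes in place I have a barrier that comes to 30.5 kcal/mol above the reactant at its lowest located minimum, in free energy (low modes after Grimme, 1 M) at ωB97M-V/def2-TZVP//B3LYP-D3(BJ)/def2-SVP in the gas phase.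

Now I keep the geometries and change the level. With the saddle point and the minima on both sides kept as optimised at B3LYP-D3(BJ)/def2-SVP, the barrier in electronic energy above the reactant at its lowest located minimum in the gas phase comes to 24.2 kcal/mol at B3LYP-D3(BJ)/def2-SVP, 23.2 kcal/mol at B3LYP/6-31G(d), 23.4 kcal/mol at B3LYP-D3(BJ)/6-31G(d), 30.1 kcal/mol at M06-2X/6-31G(d) and 32.4 kcal/mol at ωB97M-V/def2-TZVP. I compare each of these with the level of the geometries, one at a time. In electronic energy in the gas phase, the change from B3LYP-D3(BJ)/def2-SVP to B3LYP/6-31G(d)//B3LYP-D3(BJ)/def2-SVP moves the barrier, counted from the reactant at its lowest located minimum, by 1.0 kcal/mol: the two values count as about the same. Then, in electronic energy in the gas phase, the change from B3LYP-D3(BJ)/def2-SVP to B3LYP-D3(BJ)/6-31G(d)//B3LYP-D3(BJ)/def2-SVP moves the barrier, counted from the reactant at its lowest located minimum, by 0.8 kcal/mol: the two values count as about the same. And the last comparison: in electronic energy in the gas phase, the change from B3LYP-D3(BJ)/def2-SVP to M06-2X/6-31G(d)//B3LYP-D3(BJ)/def2-SVP raises the barrier, counted from the reactant at its lowest located minimum, by 5.9 kcal/mol.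

Where does the step lead? I go to the open chain.

The opening has a reaction energy that comes to 19.3 kcal/mol between the minima at the two ends of the path, in electronic energy at B3LYP-D3(BJ)/def2-SVP in the gas phase.

It also has a reaction energy that comes to 25.2 kcal/mol between the minima at the two ends of the path, in electronic energy at ωB97M-V/def2-TZVP//B3LYP-D3(BJ)/def2-SVP in the gas phase.

The step has a reaction energy that comes to 16.7 kcal/mol between the reactant and the product, each at its lowest located minimum, in electronic energy at ωB97M-V/def2-TZVP//B3LYP-D3(BJ)/def2-SVP in the gas phase.

The blind forecast of 12.0 kcal/mol for the reaction energy in electronic energy between the reactant and the product, each at its lowest located minimum at ωB97M-V/def2-TZVP//B3LYP-D3(BJ)/def2-SVP in the gas phase proved 4.7 kcal/mol too low.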